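The forecaster's first thought went to the ring in this drawing: `C[Si](C)(C)[C:4]1=[C:2](C)[CH2:7][O:8][C:3](=O)[CH2:5]1>>C[Si](C)(C)[C:4]([C:2](C)=[CH2:7])=[CH2:5].O=[C:3]=[O:8]`.

The step drawn here, read from left to right, is a retro-hetero-Diels-Alder loss of carbon dioxide from a 3,6-dihydro-2-pyranone to a diene.

On the left stands a six-membered ring. C3 carries the carbonyl oxygen and is bonded to O8 and to C5; O8 is bonded to C7, and C7 to C2. C2 carries a methyl group and a double bond to C4, and C4 carries the trimethylsilyl group and is bonded to C5. On the right stand the open diene and carbon dioxide. Two bonds break, C5-C3 and C7-O8. C5-C4 and C2-C7 rise to double bonds, C4-C2 drops to a single bond, and O8-C3 rises to a double bond.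

The forecaster reasoned that the two breaking bonds would go in one concerted move. The forecaster also reasoned that they would go unequally. It thought C7-O8 would be the weaker of the two. Stretching that bond should put positive character on the allylic unit C7, C2 and C4. The methyl group on C2 should help there. The oxygens of the departing carboxyl part should take up the negative charge. Stretching C5-C3 would instead leave negative character on C5, and that carbon should be poor at carrying it. The silyl group on C4 might soften this somewhat. The forecaster concluded that C7-O8 would stretch further than C5-C3 at the transition state.

For the height of the climb, the forecaster argued that breaking two single bonds in concert would cost energy and that the gain of conjugation would arrive only late. The forecaster judged that the forming carbon dioxide and the entropy of fragmentation would ease the climb. It pictured both bonds stretched and the diene still unfinished. The forecaster inferred that the transition state would sit midway along the path.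

Now to the calculation. The path has a single stage, and its saddle point carries a single imaginary frequency of 498i cm-1. Of the stretching of the two breaking bonds in the imaginary mode, C5-C3 makes up 54%.

The reactant has C5-C3 measuring 1.52 Å at the reactant end of the path and C7-O8 measuring 1.43 Å. The optimised saddle point has C5-C3 measuring 1.73 Å at the transition state. The forecast of 2.00 Å for C5-C3 was 0.27 Å too long. The structure there also has C7-O8 measuring 2.21 Å. For the carbon-oxygen bond, the forecast of 2.20 Å for C7-O8 was 0.01 Å too short, which counts as a hit.

Distances tell a chemist only part of the story, so a second yardstick comes in now. Here by bond order is meant the Wiberg bond order in the IAO basis, by charge the IAO charge, at B3LYP-D3(BJ)/def2-SVP. The transition state has C5-C3 with a bond order of 0.65 at the transition state and C7-O8 with a bond order of 0.28. Along the carbon chain of the diene stand C5-C4 with a bond order of 1.26, C2-C7 with a bond order of 1.48 and C4-C2 with a bond order of 1.37. In the departing carbon dioxide the structure has O8-C3 with a bond order of 1.51. C5-C3 has made 33% of its change in bond order, and C7-O8 has made 70% of its change in bond order. On average the two breaking bonds stand at 52% of their change in bond order. As to where the saddle point sits on the path, the blind forecast that the transition state would be central holds: the transition state is central.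

That leaves the energy, the figure a chemist planning this step looks for. Throughout, barriers are counted from the minimum at the reactant end of the path; unless something else is named they are given in free energy (low modes after Grimme, 1 M), in the gas phase, at ωB97X-D/def2-TZVP//B3LYP-D3(BJ)/def2-SVP. The calculation gives a reaction energy of -5.0 kcal/mol in free energy (low modes after Grimme, 1 M) between the minima at the two ends of the path at ωB97X-D/def2-TZVP//B3LYP-D3(BJ)/def2-SVP in the gas phase. The climb to the saddle point comes out as a barrier of 43.6 kcal/mol in free energy (low modes after Grimme, 1 M) above the minimum at the reactant end of the path at ωB97X-D/def2-TZVP//B3LYP-D3(BJ)/def2-SVP in the gas phase. The blind forecast of 32.0 kcal/mol for the barrier in free energy (low modes after Grimme, 1 M) above the minimum at the reactant end of the path at ωB97X-D/def2-TZVP//B3LYP-D3(BJ)/def2-SVP in the gas phase was 11.6 kcal/mol too low.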